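`C[C:2]#[N+:4][CH-:6][C:5](C1CCCC1)=[CH2:1]`

A methyl group sits on C2 and a cyclopentyl group on C5 in `C[C:2]#[N+:4][CH-:6][C:5](C1CCCC1)=[CH2:1]>>C[C:2]1=[N:4][CH:6]=[C:5](C2CCCC2)[CH2:1]1`. As drawn, from left to right, this step is a 1,5-electrocyclisation of a C-vinyl nitrile ylide.

The reactant has an open-chain backbone with two formal charges, a plus on N4 and a minus on C6. N4 stands between C2 and C6, with a triple bond to C2 and a single bond to C6. C6 carries one hydrogen and has a single bond to C5, and C5 has a double bond to C1, a methylene end with two hydrogens. C2 and C1 are the two ends of this stretch of five atoms.

The product is a neutral five-membered ring with one nitrogen atom and four carbon atoms. The one new bond is C2-C1, and it closes the ring. No bond is lost outright. C2-N4 drops from a triple to a double bond, C5-C1 drops to a single bond, and C6-C5 rises to a double bond. The formal charges on N4 and C6 are gone from the drawing. C1 is now a ring methylene between C2 and C5.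

Only the level of the energy changes: the geometries are those of B3LYP-D3(BJ)/def2-SVP; the comparison is of electronic energies in the gas phase; by reaction energy is meant the difference between the reactant and the product, each at its lowest located minimum. This step's reaction energy is -41.0 kcal/mol at B3LYP-D3(BJ)/def2-SVP and -49.9 kcal/mol at ωB97M-V/def2-TZVP; that is a shift of -8.9 kcal/mol. Over 99 counted steps of this class, the median shift is -8.9 kcal/mol and eight of ten fall between -9.8 kcal/mol and -7.5 kcal/mol; this step is among those counted and lies inside that span. As to a further step of the class, take 8.9 kcal/mol off the value at B3LYP-D3(BJ)/def2-SVP, and the result estimates its reaction energy at ωB97M-V/def2-TZVP, usually to within 1.4 kcal/mol, that span's farthest reach from its median; that margin is on the change of level alone. On this step -41.0 kcal/mol less 8.9 kcal/mol gives -49.9 kcal/mol, which is the value computed at ωB97M-V/def2-TZVP to the tenth.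

How often such an estimate holds was counted on some computed cases of the class; for further cases it may hold less often.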